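The forecaster could see the structures, the bonds that change, the level and the medium, and it saw no number from the calculation. The step as drawn is `C[N+:3](=[CH2:7])[N-:8]C(=O)C(F)(F)F.FC[C:9]#[CH:2]>>C[N:3]1[CH2:7][CH:2]=[C:9](CF)[N:8]1C(=O)C(F)(F)F`. As drawn, from left to right, this step is a 1,3-dipolar cycloaddition of an azomethine imine to an alkyne. Partner A is `[CH2:7]=[N+:3](C)[N-:8]C(=O)C(F)(F)F`, which bears N3, C7 and N8, and partner B is `[CH:2]#[C:9]CF`, which bears C2 and C9. In the dipole, N3 carries a methyl group and a formal positive charge, and it is double-bonded to the methylene end C7. N8 carries a formal negative charge and the trifluoroacetyl group. In the alkyne, C2 is the terminal carbon and C9 carries the fluoromethyl group. Two bonds form, C7-C2 and N8-C9, while C7-N3 drops to a single bond and C2-C9 drops to a double bond. The drawn product holds a five-membered ring.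

What could be inferred from this alone? The forecaster reasoned that the trifluoroacetyl group on N8 would draw the negative charge into its carbonyl and hold back N8-C9. It reasoned that C7 would be the more electrophilic end of the dipole and that it would pair with C2. The forecaster expected C7-C2 to be the more developed bond at the saddle point and N8-C9 to stay longer. The forecaster expected an early transition state, with both forming bonds still long and the ring still open. For the barrier, the forecaster reasoned that the acyl group would stabilise the dipole. It also reasoned that the alkyne would lack activation by conjugation, and that both points should weigh on the barrier.

A sceptic begins with geometry: how long are the two forming bonds at the saddle point? For the carbon-carbon bond, the optimised structure has a C7-C2 distance of 2.28 Å at the transition state. The forecast of 2.22 Å for C7-C2 was 0.06 Å too short, which counts as a hit. The carbon-nitrogen bond shows an N8-C9 distance of 2.38 Å. The forecast of 2.45 Å for N8-C9 was 0.07 Å too long, which counts as a hit. A distance needs a yardstick, and the product end of the path supplies it with a C7-C2 distance of 1.51 Å at the product end of the path and an N8-C9 distance of 1.43 Å.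

Distances alone leave open how much bonding is present, so bond orders are needed next. Bond orders are Wiberg bond orders in the IAO basis and charges are IAO charges, at B3LYP-D3(BJ)/def2-SVP. The calculation has C7-C2 with a bond order of 0.27 at the transition state and N8-C9 with a bond order of 0.19. How much of the change do these values represent? C7-C2 has covered 25% of the way to its product bond order, and N8-C9 has covered 17% of the way to its product bond order. On average the two forming bonds stand at 21% of their change in bond order. Where does that place the saddle point on the path? The blind forecast that the transition state would be early holds: the saddle point is early.

Which pairing of frontier orbitals lies closer in energy? The gap from the HOMO of partner A to the LUMO of partner B at B3LYP-D3(BJ)/def2-SVP, 6.8 eV, is larger than the gap from the HOMO of partner B to the LUMO of partner A at B3LYP-D3(BJ)/def2-SVP, 5.6 eV. Does charge cross between the molecules on the way up? The saddle point carries a net charge of 0.01 e on partner A at the transition state and a net charge of -0.01 e on partner B at the transition state.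

The last thing to establish is the cost. Energies are given in electronic energy at M06-2X/def2-TZVP//B3LYP-D3(BJ)/def2-SVP in the gas phase and a barrier is counted from the separated molecules, unless something else is named. The overall step comes out with a -58.8 kcal/mol reaction energy between the separate, relaxed molecules of the two sides, in electronic energy at M06-2X/def2-TZVP//B3LYP-D3(BJ)/def2-SVP in the gas phase. What makes up the climb to the saddle point? The 20.1 kcal/mol of electronic energy to distort partner A, the 6.1 kcal/mol of electronic energy to distort partner B and the electronic interaction energy of -19.2 kcal/mol between them add up to the barrier of 7.0 kcal/mol in electronic energy above the separated molecules at B3LYP-D3(BJ)/def2-SVP in the gas phase. How high is the climb on the convention named above? The calculation arrives at a barrier that comes to 13.6 kcal/mol above the separated molecules, in electronic energy at M06-2X/def2-TZVP//B3LYP-D3(BJ)/def2-SVP in the gas phase. The blind forecast of 16.0 kcal/mol for the barrier in electronic energy above the separated molecules at M06-2X/def2-TZVP//B3LYP-D3(BJ)/def2-SVP in the gas phase was 2.4 kcal/mol too high.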